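The bonds to be made in `[CH:8]#[N+:1][NH-:3].COC(=O)[C:6](NC(C)=O)=[CH2:9]>>COC(=O)[C@:6]1(NC(C)=O)[CH:8]=[N:1][NH:3][CH2:9]1` are C8-C6 and N3-C9. As drawn, from left to right, this step is a 1,3-dipolar cycloaddition of a nitrile imine to an alkene.

The first molecule, `[CH:8]#[N+:1][NH-:3]`, is a chain of three heavy atoms. C8 at one end carries one hydrogen and is joined by a triple bond to N1, the middle atom, which carries the formal positive charge and no hydrogen. N3 at the other end carries one hydrogen and the formal negative charge, and a single bond links it to N1. Those two hydrogens are all that the chain bears.

The second molecule, `[CH2:9]=[C:6](NC(C)=O)C(=O)OC`, is an alkene whose double bond runs between C6 and C9. C9 is a bare methylene end with two hydrogens. C6 has no hydrogen: it carries a methyl ester group through the carbonyl carbon and an acetamido group through nitrogen, and both substituents of the alkene stand on this one carbon.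

The two molecules have to join end to end. C8 bonds to C6, the carbon with the two substituents, and N3 bonds to C9, the methylene end. In the same step C8-N1 drops to a double bond and C6-C9 drops to a single bond.

The product, `COC(=O)[C@:6]1(NC(C)=O)[CH:8]=[N:1][NH:3][CH2:9]1`, has a new ring of five atoms, made up of C6, C8, N1, N3 and C9, and no formal charges remain. C6 now has four different neighbours, the ester carbon, the amide nitrogen, C8 and C9, and is drawn with one configuration. C8 keeps its hydrogen, N3 keeps its hydrogen, and C9 keeps both of its hydrogens.

Electronic energies in the gas phase, barriers from the complex of the two partners; both levels on geometries from B3LYP-D3(BJ)/def2-SVP. The two molecules first bind to a complex that lies 9.8 kcal/mol below them at B3LYP-D3(BJ)/def2-SVP; from the separated molecules the saddle point stands at 1.4 kcal/mol: the barriers here count from the complex, where the climb starts. One caution: in a basis of this size each partner borrows the other's basis functions once the two are close, which lowers the complex and the transition state by a few kcal/mol against the separated molecules (basis-set superposition). 11.2 kcal/mol at B3LYP-D3(BJ)/def2-SVP, 11.9 kcal/mol at B3LYP-D3(BJ)/def2-TZVP: this step's barrier moves by +0.7 kcal/mol between the two. For that change the class's median is +0.7 kcal/mol over 285 steps computed alike; eight of ten lie between +0.1 kcal/mol and +1.5 kcal/mol; this step lies inside that span. Add the class's median to a barrier at B3LYP-D3(BJ)/def2-SVP: in eight of ten or more of these steps the sum lay within 0.8 kcal/mol of the barrier at B3LYP-D3(BJ)/def2-TZVP; on a next step of the class allow for as much. On this step itself 11.2 kcal/mol with the median added gives 11.9 kcal/mol, 0.0 kcal/mol from the 11.9 kcal/mol at B3LYP-D3(BJ)/def2-TZVP: within that allowance; without the median added the miss is 0.7 kcal/mol; this step is itself among the 285 steps counted.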